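Start with the drawings, and read them with me: the hydrogen member is `[CH:1]#[N+:7][S-:4].CC(=O)O[C:6]1=[CH:9]CCC1>>CC(=O)O[C@:6]12CCC[C@H:9]1[S:4][N:7]=[CH:1]2`, and the methyl member is `C[C:1]#[N+:7][S-:4].CC(=O)O[C:6]1=[CH:9]CCC1>>CC(=O)O[C@@:6]12CCC[C@@H:9]1[S:4][N:7]=[C:1]2C`.

What sits on the reacting atoms? On the left of each drawing you have a three-atom unit, with C1 triple-bonded to N7 and S4 attached to N7. C1 carries a hydrogen in one member and a methyl group in the other. Nothing else differs. The alkene is built on a five-membered ring. Its double bond joins C6 and C9. C6 bears the acetoxy group, and C9 bears a hydrogen.

Which bonds must form? You can read two off the product: C1-C6 and S4-C9. C6-C9 drops to a single bond, and C1-N7 drops from a triple to a double bond. The new ring runs through C1, N7, S4, C9 and C6, and it shares C6-C9 with the old ring. Where, then, is the change? It stands on C1, an atom that gains a bond, and that bond goes to the carbon with the acetoxy group.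

What should a methyl group do there? The forecaster reasoned that a methyl group on C1 would get in the way of the bond forming to C6. It reasoned that the alkene would donate electrons into the empty orbital of the three-atom unit; it thought a methyl group would weaken that donation. The forecaster concluded that the hydrogen member would have the lower barrier, and it guessed a size for the gap.

Unless something else is named, an energy here is an electronic energy at ωB97M-V/def2-TZVP on geometries from B3LYP-D3(BJ)/def2-SVP in the gas phase, and a barrier is counted from the separated molecules. As to the ordering of the two barriers, the blind forecast that the hydrogen member would have the lower barrier holds: the barrier in electronic energy above the separated molecules at ωB97M-V/def2-TZVP//B3LYP-D3(BJ)/def2-SVP in the gas phase for the hydrogen member, 8.8 kcal/mol, is lower than that for the methyl member, 11.9 kcal/mol. The blind forecast of 2.0 kcal/mol for the gap by which the hydrogen member would lie below the other, both barriers taken in electronic energy above the separated molecules at ωB97M-V/def2-TZVP//B3LYP-D3(BJ)/def2-SVP in the gas phase, came out 1.1 kcal/mol too small, which counts as a hit. Read from one member to the other, the barrier in electronic energy above the separated molecules at ωB97M-V/def2-TZVP//B3LYP-D3(BJ)/def2-SVP in the gas phase of the methyl member lies 3.1 kcal/mol above that of the hydrogen member.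

Now look at each transition state. Bond orders are Wiberg bond orders in the IAO basis, at B3LYP-D3(BJ)/def2-SVP. You begin with C1-C6, the bond on the changed atom, then turn to S4-C9 at the other end of the unit. How far has each come, and how evenly do they change? The two members are about the same in the mean share of their change in bond order that the two forming bonds have made, the share of its change in bond order that C1-C6 has made, the share of its change in bond order that S4-C9 has made and the synchronicity, all at the transition state. For the methyl member, set the two forming bonds side by side: at the transition state of the methyl member, S4-C9 and C1-C6 are about equally far along.

And where on the path do the two transition states stand? The transition state is early in both members.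

Where does the step end? The reaction energy in electronic energy between the separate, relaxed molecules of the two sides at ωB97M-V/def2-TZVP//B3LYP-D3(BJ)/def2-SVP in the gas phase for the hydrogen member, -55.7 kcal/mol, is lower than that for the methyl member, -52.4 kcal/mol.

Last, the barriers from the geometry calculation itself: the barrier in electronic energy above the separated molecules at B3LYP-D3(BJ)/def2-SVP in the gas phase for the methyl member, 6.5 kcal/mol, is higher than that for the hydrogen member, 4.3 kcal/mol.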